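`FC(F)[CH2:5][OH:6].COC(OC)[C:7](C(F)F)=[O:8]`

Question: how does the barrier of this hydrogen exchange between an alcohol and a ketone respond when the group on C7 is changed from 3,5-difluorophenyl to dimethoxymethyl?

Answer: The alcohol `FC(F)[CH2:5][OH:6]` has H5 on C5 and H6 on O6, and C5 is joined to a difluoromethyl carbon. The ketone `COC(OC)[C:7](C(F)F)=[O:8]` carries a difluoromethyl group and a dimethoxymethyl group on its carbonyl carbon C7. In the other member, `Fc1cc(F)cc([C:7](C(F)F)=[O:8])c1`, a 3,5-difluorophenyl ring stands in the place of the dimethoxymethyl group. The reaction of the dimethoxymethyl member is drawn as `FC(F)[CH2:5][OH:6].COC(OC)[C:7](C(F)F)=[O:8]>>FC(F)[CH:5]=[O:6].COC(OC)[C@@H:7](C(F)F)[OH:8]`. As drawn, H5-C7 and H6-O8 form, H5-C5 and O6-H6 break, C5-O6 rises to a double bond and C7-O8 drops to a single bond. The varied group stands directly on C7, an atom that receives a new bond, and O8 lies one atom further off.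

The forecaster reasoned that the ring would conjugate with the carbonyl group and that this conjugation would be lost as C7 pyramidalized. The forecaster thought that the dimethoxymethyl group would offer no such conjugation and that its two oxygens would pull electron density away from C7 by induction. The forecaster concluded that the dimethoxymethyl member would have the lower barrier, and it guessed a size for the gap.

The level is ωB97M-V/def2-TZVP//B3LYP-D3(BJ)/def2-SVP in the gas phase, the energies are given in electronic energy and a barrier is counted from the separated molecules, unless something else is named. The blind forecast that the dimethoxymethyl member would have the lower barrier holds: the barrier in electronic energy above the separated molecules at ωB97M-V/def2-TZVP//B3LYP-D3(BJ)/def2-SVP in the gas phase for the 3,5-difluorophenyl member, 33.2 kcal/mol, is higher than that for the dimethoxymethyl member, 28.1 kcal/mol. As for the size of the gap, the blind forecast of 3.0 kcal/mol for the gap by which the dimethoxymethyl member would lie below the other, both barriers taken in electronic energy above the separated molecules at ωB97M-V/def2-TZVP//B3LYP-D3(BJ)/def2-SVP in the gas phase, came out 2.1 kcal/mol too small. In the calculation, the barrier in electronic energy above the separated molecules at ωB97M-V/def2-TZVP//B3LYP-D3(BJ)/def2-SVP in the gas phase of the dimethoxymethyl member lies 5.1 kcal/mol below that of the 3,5-difluorophenyl member.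

Now the two transition states. By bond order is meant the Wiberg bond order in the IAO basis, by charge the IAO charge, at B3LYP-D3(BJ)/def2-SVP. The group stands on C7. The bonds to ask about next are therefore those of H5. At the transition state of the 3,5-difluorophenyl member, H5-C5 and H5-C7 are about equally far along, and H5-C5 and H5-C7 are about equally far along at the transition state of the dimethoxymethyl member. Then the bonds of H6, which moves between the two oxygens: H6-O8 and O6-H6 are about equally far along at the transition state of the 3,5-difluorophenyl member, and H6-O8 and O6-H6 are about equally far along at the transition state of the dimethoxymethyl member. Setting the bonds of the two hydrogens against each other in the dimethoxymethyl member, O6-H6 and H5-C7 are about equally far along at the transition state of the dimethoxymethyl member, and at the transition state of the dimethoxymethyl member, H6-O8 and H5-C5 are about equally far along. Along the path, the transition state is central in both members. Turning to the remaining features of the saddle points, the two members are about the same in the mean share of their change in bond order that the four forming and breaking bonds have made, the charge on H5, the charge on C5, the charge on O6, the charge on H6, the charge on C7, the charge on O8 and the synchronicity, all at the transition state.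

At the end of the step, the reaction energy in electronic energy between the separate, relaxed molecules of the two sides at ωB97M-V/def2-TZVP//B3LYP-D3(BJ)/def2-SVP in the gas phase for the 3,5-difluorophenyl member, 5.2 kcal/mol, is higher than that for the dimethoxymethyl member, 0.0 kcal/mol. For a second reading of the barriers, the barrier in electronic energy above the separated molecules at B3LYP-D3(BJ)/def2-SVP in the gas phase for the dimethoxymethyl member, 16.4 kcal/mol, is lower than that for the 3,5-difluorophenyl member, 22.7 kcal/mol.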